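`Fc1cc(F)cc([C:1]2=[CH:6][CH2:8][CH2:3]2)c1`

A phenyl ring carrying two fluorine atoms, both meta to its point of attachment, sits on C1, one of the reacting atoms of `Fc1cc(F)cc([C:1]2=[CH:6][CH2:8][CH2:3]2)c1>>Fc1cc(F)cc([C:1]([CH:6]=[CH2:8])=[CH2:3])c1`. As drawn, from left to right, this step is an electrocyclic ring opening of a cyclobutene.

What stands at each atom of the reactant's small ring? The ring of `Fc1cc(F)cc([C:1]2=[CH:6][CH2:8][CH2:3]2)c1` has four carbons, and going round it they run C1, C6, C8, C3 and back to C1. C1 and C6 are the two carbons of the ring double bond. C1 carries the aryl ring and no hydrogen, while C6 carries one hydrogen. C8 and C3 are methylene carbons with two hydrogens each. Neither fluorine atom is bonded to a reacting atom, and C6, C8 and C3 bear only hydrogen beyond their ring neighbours.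

Which bond is lost? C8-C3 breaks. It joins the two methylene carbons and shares no atom with the ring double bond. No new connection between atoms forms anywhere in the step.

What becomes of the bonds that stay? C6-C1 drops to a single bond. C8-C6 rises to a double bond, and C1-C3 rises to a double bond as well.

What is new in the product? `[CH2:8]=[CH:6][C:1](=[CH2:3])c1cc(F)cc(F)c1` is an open-chain diene with its four-membered ring gone. C3 and C8 are now terminal methylene ends, each doubly bonded to its one remaining carbon neighbour, and the single bond C6-C1 links the two double bonds. C1 now bears the aryl ring at the inner position of the chain.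

The geometries come from B3LYP-D3(BJ)/def2-SVP; the barriers, electronic energies in the gas phase, count from the reactant at its lowest located minimum. From B3LYP-D3(BJ)/def2-SVP to ωB97M-V/def2-TZVP this step's barrier goes from 35.5 kcal/mol to 37.2 kcal/mol: by +1.7 kcal/mol. Over 208 steps of the class, computed alike, that change has a median of +3.4 kcal/mol; its middle eight tenths run from +1.7 kcal/mol to +4.7 kcal/mol: this step lies at the lower edge of that span. In eight of ten or more of these steps the class's median, added to the barrier at B3LYP-D3(BJ)/def2-SVP, gave the barrier at ωB97M-V/def2-TZVP to within 1.7 kcal/mol: on a next step of the class computed alike allow for that much. For this step too the sum came within the allowance: 38.9 kcal/mol, 1.7 kcal/mol from its barrier at ωB97M-V/def2-TZVP.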